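Which bonds change in the step `C[C:8](=[CH2:1])[CH:6]=[O:2].C1C[CH:5]=[CH:7]O1>>C[C:8]1=[CH:6][O:2][C@@H:5]2CCO[C@@H:7]2[CH2:1]1`, and what does one allow for in its barrier on a next step of its class?

In `[CH2:1]=[C:8](C)[CH:6]=[O:2]`, an unsaturated aldehyde, the central carbon C8 bears a methyl group. C8 is joined by a double bond to the methylene end C1 and by a single bond to the aldehyde carbon C6, which bears one hydrogen and a double bond to O2. The four atoms C1, C8, C6 and O2 form one open chain with a double bond at each end, and the methyl group stands on an inner atom of that chain. The partner `[CH:5]1=[CH:7]OCC1` is a dihydrofuran, a five-membered cyclic ether with one carbon-carbon double bond, between C5 and C7. Each of these two carbons bears one hydrogen; C7 is bonded to the ring oxygen and C5 to a ring methylene group.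

The step drawn here, read from left to right, is a hetero-Diels-Alder reaction of a heterodiene with an alkene.

Two bonds form: C1-C7 joins the methylene end of the chain to the alkene carbon beside the ring oxygen, and O2-C5 joins the aldehyde oxygen to the other alkene carbon. C1-C8 drops to a single bond, C6-O2 drops to a single bond and C7-C5 drops to a single bond, while C8-C6 rises to a double bond. At the saddle point the reacting atoms form a ring of six atoms, and the transition state is exo. The product `C[C:8]1=[CH:6][O:2][C@@H:5]2CCO[C@@H:7]2[CH2:1]1` holds a new six-membered ring containing one oxygen, and this ring shares C5 and C7 with the five-membered ring. C5 now bears O2, and C7 now bears C1.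

The geometries come from B3LYP-D3(BJ)/def2-SVP; the barriers, electronic energies in the gas phase, count from the separated molecules. Between B3LYP-D3(BJ)/def2-SVP and ωB97M-V/def2-TZVP this step's barrier moves by +7.5 kcal/mol: from 21.3 kcal/mol to 28.8 kcal/mol. Over 153 steps of the class, computed alike, that change has a median of +7.1 kcal/mol; its middle eight tenths run from +6.2 kcal/mol to +8.0 kcal/mol: this step lies inside that span. The barrier at B3LYP-D3(BJ)/def2-SVP with the class's median added came within 0.9 kcal/mol of the barrier at ωB97M-V/def2-TZVP in eight of ten or more of these steps: allow for as much on a next step of the class. For this step too the sum came within the allowance: 28.4 kcal/mol, 0.4 kcal/mol from its barrier at ωB97M-V/def2-TZVP; taken as it is, the barrier at B3LYP-D3(BJ)/def2-SVP misses that at ωB97M-V/def2-TZVP by 7.5 kcal/mol; this step is one of the 153 steps counted.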